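Note to self, one step, read off the structures: `CC(C)(C)c1cc[c:9]([N:3]=[N+:5]=[N-:4])[n:8]c1>>CC(C)(C)c1cc[c:9]2[n:3][n:5][n:4][n:8]2c1`.

The forecaster thought that the end nitrogen N4 of the azide would swing toward the ring nitrogen N8. It pictured the azide giving up its straight shape as a new ring closed.

Now what the drawing itself gives. C9 carries the azide chain through N3, and N8 is the ring atom next to C9. The chain runs N3, N5, N4. The new bond is N8-N4. The product as drawn has a five-membered ring fused to the six-membered one. The tert-butyl group stands on the six-membered ring in both structures. The step drawn here, read from left to right, is an azide-tetrazole ring closure.

Next, the barrier. The forecaster reasoned that the geometric cost should be small, since the lone pair on N8 should be well placed. The forecaster assumed that the main cost would be bending the azide at N5, and it thought that the six-membered ring would give up some stabilisation as well. The forecaster judged that those costs would set the height of the barrier.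

Then the saddle point. The forecaster expected N8-N4 to be still long when the energy peaked. It reasoned that a polar attraction between N8 and N4 would develop ahead of full bond formation. The forecaster argued that the fused product should be comfortable and that the step should release energy. The forecaster concluded that the transition state would be early.

Now the calculation, one quantity at a time. Barriers are counted from the reactant at its lowest located minimum; unless something else is named they are given in electronic energy, in the gas phase, at ωB97M-V/def2-TZVP//B3LYP-D3(BJ)/def2-SVP. The climb comes out as a barrier of 19.6 kcal/mol in electronic energy above the reactant at its lowest located minimum at ωB97M-V/def2-TZVP//B3LYP-D3(BJ)/def2-SVP in the gas phase. The blind forecast of 15.0 kcal/mol for the barrier in electronic energy above the reactant at its lowest located minimum at ωB97M-V/def2-TZVP//B3LYP-D3(BJ)/def2-SVP in the gas phase was 4.6 kcal/mol too low. For the balance of the step, next comes a -5.8 kcal/mol reaction energy in electronic energy between the separate, relaxed molecules of the two sides at ωB97M-V/def2-TZVP//B3LYP-D3(BJ)/def2-SVP in the gas phase.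

Back to the geometry of the saddle. The optimised structure has N8-N4 measuring 1.99 Å at the transition state. The forecast of 1.95 Å for N8-N4 was 0.04 Å too short, which counts as a hit. At the other end of the path stands N8-N4 measuring 1.35 Å at the product end of the path.

For the bonding I note the convention: bond orders are Wiberg bond orders in the IAO basis and charges are IAO charges, at B3LYP-D3(BJ)/def2-SVP. The saddle shows an N8-N4 bond order of 0.44 at the transition state, beside a C9-N3 bond order of 1.17 and an N5-N4 bond order of 2.09. N8-N4 stands at 36% of its change in bond order. For the ring nitrogen the calculation has a charge of -0.31 e on N8 at the reactant end of the path, then a charge of -0.18 e on N8 at the transition state. The azide end carries a charge of -0.14 e on N4 at the reactant end of the path, then a charge of -0.08 e on N4 at the transition state. Along the path the bonds change in one stage. As for where the saddle stands on the path, the blind forecast that the transition state would be early holds: the transition state is early.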